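`CC(=O)O/[CH:1]=[CH:4]\[CH:2]=[CH2:9].N#C/[CH:3]=[CH:7]/Cl`

Start, as you always do, with the bonds. C9-C7 forms and C1-C3 forms: these are the two new bonds that join the diene `[CH2:9]=[CH:2]/[CH:4]=[CH:1]\OC(C)=O` to its partner `N#C/[CH:3]=[CH:7]/Cl`. What happens to the double bonds as drawn? C9-C2 drops to a single bond, C4-C1 drops to a single bond, and C7-C3 drops to a single bond, while C2-C4 rises to a double bond. Written with its labels, the whole step is `CC(=O)O/[CH:1]=[CH:4]\[CH:2]=[CH2:9].N#C/[CH:3]=[CH:7]/Cl>>CC(=O)O[C@H:1]1[CH:4]=[CH:2][CH2:9][C@@H:7](Cl)[C@@H:3]1C#N`.

Look at who carries what. C1 bears the acetoxy group, C3 the cyano group and C7 the chlorine atom, and C9 is the methylene end of the diene. The product `CC(=O)O[C@H]1C=CC[C@@H](Cl)[C@@H]1C#N` is a cyclohexene in which three neighbouring ring carbons hold these three groups. At the saddle point the reacting atoms form a ring of six atoms, and its shape is endo.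

Where do the geometries come from? The saddle point and the minima on both sides were optimised at B3LYP-D3(BJ)/def2-SVP in the gas phase; every other level named below is a single point on those structures. That leaves you with questions. How high is the climb from the separated molecules? By how much does that number differ once another level is named?

A word on conventions before any energy: what follows is electronic energy at B3LYP-D3(BJ)/def2-SVP in the gas phase wherever nothing else is named, with each barrier counted from the separated molecules.

Begin with the dispersion term, which you can switch off while keeping the rest of the level as it is. Here at B3LYP-D3(BJ)/def2-SVP, in electronic energy, the D3(BJ) dispersion term lowers the barrier, counted from the separated molecules, by 13.1 kcal/mol.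

Now leave that family of levels. With the small basis set, set against B3LYP-D3(BJ)/def2-SVP, M06-2X/6-31G(d)//B3LYP-D3(BJ)/def2-SVP raises the barrier, counted from the separated molecules, by 2.6 kcal/mol, both in electronic energy in the gas phase. With the big one, set against B3LYP-D3(BJ)/def2-SVP, M06-2X/6-311+G(d,p)//B3LYP-D3(BJ)/def2-SVP raises the barrier, counted from the separated molecules, by 3.5 kcal/mol, both in electronic energy in the gas phase. And for the remaining level, set against B3LYP-D3(BJ)/def2-SVP, ωB97X-D/6-311+G(d,p)//B3LYP-D3(BJ)/def2-SVP raises the barrier, counted from the separated molecules, by 7.0 kcal/mol, both in electronic energy in the gas phase.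

What are the barriers themselves? You can now place them side by side: keeping the structures of the saddle point and of the minima on both sides as B3LYP-D3(BJ)/def2-SVP gave them, the barrier in electronic energy above the separated molecules in the gas phase is 14.0 kcal/mol at B3LYP-D3(BJ)/def2-SVP, 27.1 kcal/mol at B3LYP/def2-SVP, 17.6 kcal/mol at M06-2X/6-311+G(d,p), 16.6 kcal/mol at M06-2X/6-31G(d) and 21.0 kcal/mol at ωB97X-D/6-311+G(d,p).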